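`COC[N:4]=[N+:2]=[N-:3].COC(=O)OC[C:5]#[CH:8]>>COC[n:4]1[n:2][n:3][cH:8][c:5]1COC(=O)OC`

`C[N:4]=[N+:2]=[N-:3].COC(=O)OC[C:5]#[CH:8]>>COC(=O)OC[c:5]1[n:4](C)[n:2][n:3][cH:8]1`

Taken from left to right as drawn, the one reaction is a 1,3-dipolar cycloaddition of an azide to an alkyne and so is the other.

The methoxymethyl member and the methyl member start from one and the same alkyne, a methyl carbonate carried on a propargyl chain: C8 is the terminal carbon with its hydrogen, and C5 is the inner carbon, tied to the methylene of the carbonate side chain. On the left-hand side of each reaction this alkyne stands beside an organic azide, a chain of three nitrogens N4, N2 and N3, with the plus charge drawn on N2 and the minus charge on N3. On the right-hand side of each stands one molecule, a triazole. Two bonds form, N4-C5 and N3-C8, and they close a five-membered ring of N4, N2, N3, C8 and C5. The triple bond between C5 and C8 is gone, as are the two formal charges. The one change of group sits on N4, an atom whose bonds change, on both sides of the reaction. In the methoxymethyl member, N4 carries a methylene carbon with a methoxy oxygen on it; in the methyl member, N4 carries a methyl group. On the right-hand side that group stands on a ring nitrogen, next to C5 and its carbonate side chain.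

Right-hand side less left-hand side, taken between the separate, relaxed molecules of the two sides: that is either member's reaction energy; the reaction energies compared come from the single level B3LYP-D3(BJ)/def2-SVP, for the gas phase; two reaction energies within 1.0 kcal/mol of each other are too close to call; otherwise the more negative one is named as the lower; structures are not part of the comparison: reactants and products are those of B3LYP-D3(BJ)/def2-SVP, and so are the harmonic frequencies; the conditions behind a free energy are an ideal gas at 1 atm for each molecule, and 298.15 K; two molecules end as one in both reactions: translation and rotation are given up for vibration, a loss of entropy that the free energy counts and the electronic energy does not.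

In electronic energy the methoxymethyl member shows a reaction energy of -80.6 kcal/mol, the methyl member one of -79.1 kcal/mol, so that the methoxymethyl member lies 1.5 kcal/mol lower.

In free energy, -60.0 kcal/mol is computed as the reaction energy of the methoxymethyl member, -59.7 kcal/mol as that of the methyl member; the two differ by 0.3 kcal/mol: too close to call.

Subtracting the methoxymethyl member's reaction energy from the methyl member's gives the energy of a formal exchange: the methyl member's reaction forwards, the methoxymethyl member's backwards.

The step from electronic energy to free energy changes the reaction energy of the methoxymethyl member by +20.6 kcal/mol and that of the methyl member by +19.4 kcal/mol; with its sign, the difference is +1.5 kcal/mol before and +0.3 kcal/mol after the change, 1.2 kcal/mol apart.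

In this class, where 420 pairs of 327 reactions are counted, the median sizes are 18.2 kcal/mol for the shift of a reaction energy and 0.4 kcal/mol for the change of a difference; in eight pairs out of ten the change stays at 0.8 kcal/mol or less; ranking is possible in electronic energy for 264 pairs: in free energy the ranking comes out the same in 225, opposite in none, too close to call in 39; this pair is part of that count.

In the case of one more pair from this class, carry the difference in electronic energy over unchanged; eight times out of ten the difference in free energy lies within 0.8 kcal/mol of that; the ranking is kept in 225 of 264 ranked pairs; for a single reaction energy the median shift is 18.2 kcal/mol, two times the difference's 0.4 kcal/mol or more; the accuracy of the harmonic treatment is not what these counts test.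

Carried over unchanged, this pair's difference would be off by 1.2 kcal/mol, outside the 0.8 kcal/mol allowed; in electronic energy the lower reaction energy belongs to the methoxymethyl member; in free energy the call is too close.

How often such an estimate holds was counted on some computed cases of the class; for further cases it may hold less often.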